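`CN(C)C(=O)[CH:3]=[N+:5]=[N-:8].FC(F)(F)OC[C:1]#[CH:9]`

C3 of `CN(C)C(=O)[CH:3]=[N+:5]=[N-:8]` bears one hydrogen and the dimethylamide group, and N5 and N8 run on from it as the diazo unit. In `FC(F)(F)OC[C:1]#[CH:9]` the triple bond joins C9, which bears a hydrogen, to C1, which bears a methylene group carrying the trifluoromethoxy group.

What do these two make? The drawn change is `CN(C)C(=O)[CH:3]=[N+:5]=[N-:8].FC(F)(F)OC[C:1]#[CH:9]>>CN(C)C(=O)[C@H:3]1[N:5]=[N:8][C:1](COC(F)(F)F)=[CH:9]1`. As drawn, from left to right, this step is a 1,3-dipolar cycloaddition of a diazo compound to an alkyne.

Which bonds change? C3-C9 forms, N8-C1 forms, and a ring of five atoms closes. C3-N5 drops to a single bond, and C1-C9 drops from a triple to a double bond.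

How high should the climb be? The forecaster reasoned that the dimethylamide group would lower the highest occupied orbital of the dipole and make it less nucleophilic. It reasoned that the substituent on C1 was only mildly withdrawing, and that the orbital match would be only fair. The forecaster expected a barrier somewhat above that of an activated alkyne.

And how far down should the path end? The forecaster expected a strongly exothermic step, and it thought that the new ring would temper the release.

What does the calculation say about the climb? What follows is electronic energy at ωB97M-V/def2-TZVP on geometries from B3LYP-D3(BJ)/def2-SVP in the gas phase, with each barrier counted from the separated molecules, wherever nothing else is named. The calculation finds a barrier that comes to 17.4 kcal/mol above the separated molecules, in electronic energy at ωB97M-V/def2-TZVP//B3LYP-D3(BJ)/def2-SVP in the gas phase. The blind forecast of 21.0 kcal/mol for the barrier in electronic energy above the separated molecules at ωB97M-V/def2-TZVP//B3LYP-D3(BJ)/def2-SVP in the gas phase lies 3.6 kcal/mol over the calculated value.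

What becomes of that figure in other kinds of energy? Next stands a barrier that comes to 18.4 kcal/mol above the separated molecules, in electronic energy with zero-point energy at ωB97M-V/def2-TZVP//B3LYP-D3(BJ)/def2-SVP in the gas phase. Then comes a barrier that comes to 18.0 kcal/mol above the separated molecules, in enthalpy at ωB97M-V/def2-TZVP//B3LYP-D3(BJ)/def2-SVP in the gas phase. The free energy of activation is the difference in Gibbs energy between the saddle point and the reactants in their standard state, the quantity that enters the rate of a step. That quantity comes out as a barrier that comes to 30.7 kcal/mol above the separated molecules, in free energy (harmonic, 1 atm) at ωB97M-V/def2-TZVP//B3LYP-D3(BJ)/def2-SVP in the gas phase. A second treatment of the vibrations yields a barrier that comes to 32.2 kcal/mol above the separated molecules, in free energy (low modes after Grimme, 1 atm) at ωB97M-V/def2-TZVP//B3LYP-D3(BJ)/def2-SVP in the gas phase. Moving the standard state brings a barrier that comes to 28.8 kcal/mol above the separated molecules, in free energy (harmonic, 1 M) at ωB97M-V/def2-TZVP//B3LYP-D3(BJ)/def2-SVP in the gas phase. The same move with the second treatment gives a barrier that comes to 30.3 kcal/mol above the separated molecules, in free energy (low modes after Grimme, 1 M) at ωB97M-V/def2-TZVP//B3LYP-D3(BJ)/def2-SVP in the gas phase.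

How far does the figure move with the method, on unchanged structures? On the geometries optimised at B3LYP-D3(BJ)/def2-SVP, the saddle point's and those of the minima on both sides, the barrier in electronic energy above the separated molecules in the gas phase comes to 12.6 kcal/mol at B3LYP-D3(BJ)/def2-SVP, 17.7 kcal/mol at B3LYP/6-31G(d), 10.4 kcal/mol at B3LYP-D3(BJ)/6-31G(d), 17.1 kcal/mol at ωB97X-D/6-311+G(d,p) and 17.4 kcal/mol at ωB97M-V/def2-TZVP. Three of these can be read against the geometry's own level. Set against B3LYP-D3(BJ)/def2-SVP, B3LYP/6-31G(d)//B3LYP-D3(BJ)/def2-SVP raises the barrier, counted from the separated molecules, by 5.1 kcal/mol; both barriers are in electronic energy in the gas phase. In the same way, set against B3LYP-D3(BJ)/def2-SVP, B3LYP-D3(BJ)/6-31G(d)//B3LYP-D3(BJ)/def2-SVP lowers the barrier, counted from the separated molecules, by 2.2 kcal/mol; both barriers are in electronic energy in the gas phase. Likewise, set against B3LYP-D3(BJ)/def2-SVP, ωB97X-D/6-311+G(d,p)//B3LYP-D3(BJ)/def2-SVP raises the barrier, counted from the separated molecules, by 4.5 kcal/mol; both barriers are in electronic energy in the gas phase.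

Where does the step lead? The path shows a reaction energy of -46.4 kcal/mol between the minima at the two ends of the path, in electronic energy at B3LYP-D3(BJ)/def2-SVP in the gas phase. It also shows a reaction energy of -50.5 kcal/mol between the minima at the two ends of the path, in electronic energy at ωB97M-V/def2-TZVP//B3LYP-D3(BJ)/def2-SVP in the gas phase. The step has a reaction energy of -52.7 kcal/mol between the separate, relaxed molecules of the two sides, in electronic energy at ωB97M-V/def2-TZVP//B3LYP-D3(BJ)/def2-SVP in the gas phase. The blind forecast of -38.0 kcal/mol for the reaction energy in electronic energy between the separate, relaxed molecules of the two sides at ωB97M-V/def2-TZVP//B3LYP-D3(BJ)/def2-SVP in the gas phase lies 14.7 kcal/mol over the calculated value.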